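`O=[S@@:1]1[CH2:3][CH:2]=[CH:4][C@H:5](c2cccc(F)c2)[O:7]1`

Start with the ring of the sultine, six atoms in all: S1, C3, C2, C4, C5 and O7, closed by the bond from O7 back to S1. Write the step down and keep it in front of you, class: `O=[S@@:1]1[CH2:3][CH:2]=[CH:4][C@H:5](c2cccc(F)c2)[O:7]1>>O=[S:1]=[O:7].Fc1cccc(/[CH:5]=[CH:4]\[CH:2]=[CH2:3])c1`. As drawn, from left to right, this step is a retro-hetero-Diels-Alder loss of sulfur dioxide from a sultine to a diene.

Now read the drawing with me, going round the ring one atom at a time. S1 carries an oxygen outside the ring and sits between C3 and O7. C3 is a methylene carbon. C2 and C4 are the two alkene carbons of the ring. C5 carries the fluorophenyl group and is joined to O7.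

You can see what the arrow demands. Two bonds break, C3-S1 and C5-O7, and with them the ring is gone. S1 leaves with O7 and the outer oxygen as sulfur dioxide. The four carbons C3, C2, C4 and C5 stay joined as a chain, and that chain is the diene, with C3 as its methylene end and C5 bearing the fluorophenyl group. In the sultine, C2-C4 is the double bond; on the right of the arrow it drops to a single bond. C3-C2 rises to a double bond. C4-C5 rises to a double bond. O7-S1 rises to a double bond as well. Every bond of the ring changes as drawn.

Now for the numbers, and you need two conventions for them. Throughout, energies are given in electronic energy at B3LYP-D3(BJ)/def2-SVP in the gas phase, unless something else is named, and a barrier is counted from the minimum at the reactant end of the path. Also, the bond orders are of Wiberg's kind, in the IAO basis.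

Keep your eye on C3-S1 and C5-O7 as we walk along the path: 26% into the stretch of the path in which the bonds change, the electronic energy at B3LYP-D3(BJ)/def2-SVP in the gas phase stands at 15.5 kcal/mol above the minimum at the reactant end of the path; C3-S1 is 2.16 Å long (bond order 0.59), C5-O7 is 1.81 Å long (0.60).

Where does the transition state lie? The transition state comes at 41% of the stretch of the path in which the bonds change.

How high is it? The calculation gives an 18.2 kcal/mol barrier in electronic energy above the minimum at the reactant end of the path at B3LYP-D3(BJ)/def2-SVP in the gas phase. Beside it stands a 24.3 kcal/mol barrier in electronic energy above the minimum at the reactant end of the path at ωB97M-V/def2-TZVP//B3LYP-D3(BJ)/def2-SVP in the gas phase.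

At the transition state the reacting atoms form a ring of six atoms, and the shape is exo.

How far have the bond changes come there? Judged by how far the bond changes have come at the transition state, 55% on average (under 40% early, over 60% late), the transition state is central; the per cent of the stretch says where it lies on the way, which is another measure. The path runs in one stage.

Now look at the same two bonds, C3-S1 and C5-O7, on the other side of the saddle point: 51% into the stretch of the path in which the bonds change, the electronic energy at B3LYP-D3(BJ)/def2-SVP in the gas phase stands at 17.2 kcal/mol above the minimum at the reactant end of the path; C3-S1 is 2.36 Å long (bond order 0.33), C5-O7 is 2.11 Å long (0.25).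

Mark this, class: the point at 51% of that stretch is not the path's end: its energy stands 11.5 kcal/mol above the minimum at the product end of the path. The step as a whole carries a reaction energy of 5.7 kcal/mol in electronic energy between the minima at the two ends of the path at B3LYP-D3(BJ)/def2-SVP in the gas phase.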